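We start with what sits on the reacting atoms in `Cl/[CH:9]=[CH:1]/[CH:5]=[CH2:4].c1coc(C[CH:2]=[O:8])c1>>Cl[C@H:9]1[CH:1]=[CH:5][CH2:4][O:8][C@H:2]1Cc1ccco1`. A chlorine stands on C9, at one end of the four-carbon chain, and C4 at the other end is a bare methylene end. In the partner, C2 is the aldehyde carbon, double-bonded to O8, and it carries a methylene group that leads to a furan ring.

The step drawn here, read from left to right, is a hetero-Diels-Alder reaction of a diene with a heterodienophile.

From the drawing we see that C9-C2 forms and C4-O8 forms. C1-C5 rises to a double bond, C9-C1 drops to a single bond, C5-C4 drops to a single bond and C2-O8 drops to a single bond. At the transition state the reacting atoms form a ring of six atoms, endo.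

How high should this climb be? The forecaster thought this plain aliphatic carbonyl would be a mediocre partner for the diene. It reasoned that no acid catalyst would polarize the carbonyl. The forecaster judged that the chlorine would do little to lower the barrier. The forecaster expected a barrier clearly above that of an activated all-carbon cycloaddition. On the energy of the whole step, the forecaster reasoned that trading two pi bonds for two sigma bonds would be downhill. It argued that the strong carbonyl pi bond would leave less gain than an all-carbon case would. The chlorine and the furylmethyl arm should add little. The forecaster expected a moderately exothermic step.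

Before any number, we fix our convention: unless something else is named, an energy here is an electronic energy at ωB97M-V/def2-TZVP on geometries from B3LYP-D3(BJ)/def2-SVP in the gas phase and a barrier is counted from the separated molecules. We begin with a barrier that comes to 24.3 kcal/mol in electronic energy above the separated molecules at ωB97M-V/def2-TZVP//B3LYP-D3(BJ)/def2-SVP in the gas phase. On the height of this climb, the blind forecast of 27.0 kcal/mol for the barrier in electronic energy above the separated molecules at ωB97M-V/def2-TZVP//B3LYP-D3(BJ)/def2-SVP in the gas phase came out 2.7 kcal/mol too high.

Now we walk along the kinds of energy. The first rung gives a barrier that comes to 26.7 kcal/mol in electronic energy with zero-point energy above the separated molecules at ωB97M-V/def2-TZVP//B3LYP-D3(BJ)/def2-SVP in the gas phase. Next we have a barrier that comes to 25.5 kcal/mol in enthalpy above the separated molecules at ωB97M-V/def2-TZVP//B3LYP-D3(BJ)/def2-SVP in the gas phase. The rung after that brings a barrier that comes to 41.1 kcal/mol in free energy (harmonic, 1 atm) above the separated molecules at ωB97M-V/def2-TZVP//B3LYP-D3(BJ)/def2-SVP in the gas phase. On the geometry's own level, the barrier, counted from the separated molecules, rises by 16.8 kcal/mol when free energy (harmonic, 1 atm) takes the place of electronic energy at B3LYP-D3(BJ)/def2-SVP in the gas phase.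

In the treatment after Grimme, each vibration's entropy lies between that of a harmonic oscillator and that of a free rotor, the softer the vibration the closer to the rotor, while zero-point energy and enthalpy stay harmonic. That treatment gives a barrier that comes to 41.4 kcal/mol in free energy (low modes after Grimme, 1 atm) above the separated molecules at ωB97M-V/def2-TZVP//B3LYP-D3(BJ)/def2-SVP in the gas phase. A change of standard state brings a barrier that comes to 39.2 kcal/mol in free energy (harmonic, 1 M) above the separated molecules at ωB97M-V/def2-TZVP//B3LYP-D3(BJ)/def2-SVP in the gas phase. Both treatments at once leave a barrier that comes to 39.5 kcal/mol in free energy (low modes after Grimme, 1 M) above the separated molecules at ωB97M-V/def2-TZVP//B3LYP-D3(BJ)/def2-SVP in the gas phase.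

We keep the structures and turn to the method. Level after level on the same structures (the saddle point and the minima on both sides, from B3LYP-D3(BJ)/def2-SVP), the barrier in electronic energy above the separated molecules in the gas phase reads 18.8 kcal/mol at B3LYP-D3(BJ)/def2-SVP, 23.2 kcal/mol at B3LYP-D3(BJ)/def2-TZVP, 20.7 kcal/mol at M06-2X/6-31G(d), 24.4 kcal/mol at ωB97X-D/6-311+G(d,p) and 24.3 kcal/mol at ωB97M-V/def2-TZVP. Taking the shifts one at a time, with B3LYP-D3(BJ)/def2-SVP as the reference, B3LYP-D3(BJ)/def2-TZVP//B3LYP-D3(BJ)/def2-SVP gives a barrier, counted from the separated molecules, that is 4.4 kcal/mol higher, in electronic energy in the gas phase. Then, with B3LYP-D3(BJ)/def2-SVP as the reference, M06-2X/6-31G(d)//B3LYP-D3(BJ)/def2-SVP gives a barrier, counted from the separated molecules, that is 1.9 kcal/mol higher, in electronic energy in the gas phase. Finally, with B3LYP-D3(BJ)/def2-SVP as the reference, ωB97X-D/6-311+G(d,p)//B3LYP-D3(BJ)/def2-SVP gives a barrier, counted from the separated molecules, that is 5.6 kcal/mol higher, in electronic energy in the gas phase.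

Where does the step lead? The path ends with a -22.0 kcal/mol reaction energy in electronic energy between the minima at the two ends of the path at ωB97M-V/def2-TZVP//B3LYP-D3(BJ)/def2-SVP in the gas phase. The geometry's own level has a -19.2 kcal/mol reaction energy in electronic energy between the minima at the two ends of the path at B3LYP-D3(BJ)/def2-SVP in the gas phase. The calculation also gives a -30.2 kcal/mol reaction energy in electronic energy between the separate, relaxed molecules of the two sides at ωB97M-V/def2-TZVP//B3LYP-D3(BJ)/def2-SVP in the gas phase. The blind forecast of -20.0 kcal/mol for the reaction energy in electronic energy between the separate, relaxed molecules of the two sides at ωB97M-V/def2-TZVP//B3LYP-D3(BJ)/def2-SVP in the gas phase came out 10.2 kcal/mol too high.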